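Start with the drawing and read the groups off it, here at the board: `CC/[CH:1]=[N+:7](/C)[O-:8].CS(=O)(=O)[C:5](C)=[CH2:3]>>CC[C@H:1]1[N:7](C)[O:8][CH2:3][C@:5]1(C)S(C)(=O)=O`. On the left, C1 carries an ethyl group and one hydrogen, and a double bond joins it to N7. N7 carries a methyl group and the formal positive charge. O8 is bonded to N7 and carries the formal negative charge. In the other partner, C5 holds a methyl group and the methylsulfonyl group, and its double bond runs to C3, a methylene end.

As drawn, from left to right, this step is a 1,3-dipolar cycloaddition of a nitrone to an alkene.

Now you can say which bonds change as drawn. C1-C5 forms, and O8-C3 forms. Follow the atoms round and you get a ring of five: C1, N7, O8, C3, C5. C1-N7 drops to a single bond, and C5-C3 drops to a single bond. N7-O8 is drawn single on both sides. On the right of the drawing, C1 still carries its ethyl group and its hydrogen, N7 its methyl group, and C5 its methyl group and the methylsulfonyl group. C3 now stands between O8 and C5, and the formal charges on N7 and O8 are gone. C1 and C5 are both drawn as stereocentres in the ring.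

Let us walk along the path, and you need two conventions for that. Unless something else is named, an energy here is an electronic energy at B3LYP-D3(BJ)/def2-SVP in the gas phase and a barrier is counted from the complex of the two partners. The bond orders are of Wiberg's kind, in the IAO basis and the charges are IAO charges.

Keep your eye on C1 and C5, and on O8 and C3. On the computed path, 25% of the way along the stretch of the path in which the bonds change, the electronic energy at B3LYP-D3(BJ)/def2-SVP in the gas phase lies 8.5 kcal/mol above the complex of the two partners; C1-C5 measures 2.67 Å (bond order 0.09), O8-C3 measures 2.25 Å (0.17).

Where does the transition state lie? The transition state is reached at 56% of the stretch of the path in which the bonds change.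

How high is it? The calculation gives a barrier of 15.1 kcal/mol at B3LYP-D3(BJ)/def2-SVP in the gas phase, in electronic energy, above the complex of the two partners. Beside it stands a barrier of 18.2 kcal/mol at ωB97M-V/def2-TZVP//B3LYP-D3(BJ)/def2-SVP in the gas phase, in electronic energy, above the complex of the two partners.

How far have the two forming bonds come at that point? Early or late is judged here by the bond orders: on average the two forming bonds have come 44% of their way at the transition state (early under 40%, late over 60%), which makes it central; the place on the way, in per cent of the stretch, is a second measure.

The path runs in one stage.

Return to C1-C5 and O8-C3 and read them once again, with the energy beside them. Next, on the computed path, 76% of the way along the stretch of the path in which the bonds change, the electronic energy at B3LYP-D3(BJ)/def2-SVP in the gas phase lies 8.1 kcal/mol above the complex of the two partners; C1-C5 measures 2.06 Å (bond order 0.62), O8-C3 measures 1.62 Å (0.79).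

In the calculation, the point at 76% of that stretch is not the path's end: its energy stands 24.4 kcal/mol above the minimum at the product end of the path. The step as drawn comes out with a reaction energy of -16.3 kcal/mol at B3LYP-D3(BJ)/def2-SVP in the gas phase, in electronic energy, between the minima at the two ends of the path.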